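Look first at what is drawn. The two partners are `[CH:7]#[N+:6][CH2-:1]` and `Fc1c(F)c(F)c([C:9]#[CH:2])c(F)c1F`. What sits on the reacting atoms? In the first molecule, C1 is a methylene end with a formal negative charge, and it is bonded to N6, which carries a formal positive charge. On the other side of N6 stands C7, a carbon with one hydrogen, joined to N6 by a triple bond. In the second molecule, C2 and C9 are the two ends of a triple bond. C2 carries a hydrogen and nothing else. C9 carries a benzene ring with five fluorines, so two fluorines stand on the ring positions right next to the carbon attached to C9.

How many ways can these two molecules join? You have two carbon ends on each side, C1 and C7 on the first, C2 and C9 on the second, so there are two pairings. Path 1 is `[CH:7]#[N+:6][CH2-:1].Fc1c(F)c(F)c([C:9]#[CH:2])c(F)c1F>>Fc1c(F)c(F)c([C:9]2=[CH:2][CH:7]=[N:6][CH2:1]2)c(F)c1F`. Here C7-C2 forms and C1-C9 forms, and the fluorinated ring ends up on the carbon bonded to the methylene carbon. Path 2 is `[CH:7]#[N+:6][CH2-:1].Fc1c(F)c(F)c([C:9]#[CH:2])c(F)c1F>>Fc1c(F)c(F)c([C:9]2=[CH:2][CH2:1][N:6]=[CH:7]2)c(F)c1F`. Here C7-C9 forms and C1-C2 forms, and the fluorinated ring ends up on the carbon bonded to C7. Each product holds a five-membered ring with one nitrogen in it.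

Which pairing would you pick from the structures alone? The forecaster reasoned that the dipole would react through its filled orbital, with the empty orbital of the alkyne as its partner. It reasoned that C1 would carry the large coefficient of that filled orbital, which is probably mistaken, since in this nitrile ylide the larger coefficient is usually placed on C7. The forecaster thought that the fluorinated ring would make C2 the better electron acceptor of the two alkyne carbons. On those premises, it argued that matching the large ends should mean bonding C1 to C2 and C7 to C9. It judged that path 1 would bring C1 onto C9, and that the ring there would stand in the way. The forecaster expected that path 2 would have the lower barrier.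

Now the energies. The level is ωB97M-V/def2-TZVP//B3LYP-D3(BJ)/def2-SVP in the gas phase and the energies are given in electronic energy, unless something else is named; a barrier is counted from the separated molecules. The blind forecast that path 2 would have the lower barrier does not hold: the barrier in electronic energy above the separated molecules at ωB97M-V/def2-TZVP//B3LYP-D3(BJ)/def2-SVP in the gas phase on path 2, 6.7 kcal/mol, and that on path 1, 6.6 kcal/mol, are about the same.

Follow each path to its saddle point. What do the two new bonds look like there? C7-C2 at the transition state of path 1, 2.31 Å, is shorter than C1-C9, 2.64 Å. C7-C9 at the transition state of path 2, 2.52 Å, is longer than C1-C2, 2.40 Å.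

A convention comes in here. The charges are IAO charges and the bond orders are of Wiberg's kind, in the IAO basis, at B3LYP-D3(BJ)/def2-SVP. Where do these two structures stand on their paths? The transition state is early in both paths.

What then of the gap between the two barriers? The barrier in electronic energy above the separated molecules at ωB97M-V/def2-TZVP//B3LYP-D3(BJ)/def2-SVP in the gas phase of path 1 and that of path 2 lie 0.1 kcal/mol apart, which counts as about the same. Path 1 and path 2 lie too close to name a winner.

Now the charges at the saddle points, one path at a time. Path 1 has a charge of -0.18 e on C2 at the transition state of path 1 and a charge of -0.09 e on C9. Path 2 has a charge of -0.21 e on C2 at the transition state of path 2 and a charge of -0.05 e on C9. What about the other two reacting carbons? The two paths are about the same in the charge on C7 and the charge on C1, all at the transition state.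

And the two products, counted from the same starting molecules? The reaction energy in electronic energy between the separate, relaxed molecules of the two sides at ωB97M-V/def2-TZVP//B3LYP-D3(BJ)/def2-SVP in the gas phase on path 2, -96.6 kcal/mol, and that on path 1, -97.2 kcal/mol, are about the same.

Finally, one more reading of the barriers. The barrier in electronic energy above the separated molecules at B3LYP-D3(BJ)/def2-SVP in the gas phase on path 2, 4.2 kcal/mol, and that on path 1, 3.3 kcal/mol, are about the same.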